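Begin with the drawing: `COC[C:1]1=[CH:9][CH2:5][S:7][CH:3]=[CH:6]1>>COC/[C:1]([CH:9]=[CH2:5])=[CH:6]/[CH:3]=[S:7]`. The methoxymethyl group sits on C1, a ring carbon bonded to C9 and C6. The ring as drawn holds six atoms. S7 is bonded to C3 and C5, and C5 is a methylene carbon that also carries C9. What does the drawing force, before anyone asks about energy? S7-C5 breaks. S7-C3, C5-C9 and C1-C6 each rise to a double bond, while C9-C1 and C6-C3 each drop to a single bond.

As drawn, from left to right, this step is a six-electron ring opening of a 2H-thiopyran, in which the bond from sulfur to the saturated ring carbon breaks, to an open-chain thiocarbonyl compound with a cis middle double bond.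

What has to be known next is what this opening costs. The forecaster reasoned that a carbon-sulfur pi bond was weak because of poor overlap. It reasoned that the open chain should lie clearly above the ring, and it expected conjugation to recover part of that loss. The forecaster thought that the soft breaking bond would keep the barrier from being very high. It reasoned that the uphill balance would push the barrier up.

A sceptic asks for terms before accepting any figure. Unless something else is named, barriers are counted from the reactant at its lowest located minimum and given in electronic energy, in the gas phase, at ωB97M-V/def2-TZVP//B3LYP-D3(BJ)/def2-SVP. On those terms, the calculation gives a barrier of 32.2 kcal/mol in electronic energy above the reactant at its lowest located minimum at ωB97M-V/def2-TZVP//B3LYP-D3(BJ)/def2-SVP in the gas phase. Concerning the height of the climb, the blind forecast of 33.0 kcal/mol for the barrier in electronic energy above the reactant at its lowest located minimum at ωB97M-V/def2-TZVP//B3LYP-D3(BJ)/def2-SVP in the gas phase proved 0.8 kcal/mol too high, which counts as a hit.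

Is that bare electronic figure the right one to quote? Zero-point energy is the vibrational energy that a molecule keeps even at absolute zero. Adding it brings a barrier of 30.9 kcal/mol in electronic energy with zero-point energy above the reactant at its lowest located minimum at ωB97M-V/def2-TZVP//B3LYP-D3(BJ)/def2-SVP in the gas phase. Enthalpy gives a barrier of 30.9 kcal/mol in enthalpy above the reactant at its lowest located minimum at ωB97M-V/def2-TZVP//B3LYP-D3(BJ)/def2-SVP in the gas phase. Free energy gives a barrier of 30.9 kcal/mol in free energy (harmonic, 1 atm) above the reactant at its lowest located minimum at ωB97M-V/def2-TZVP//B3LYP-D3(BJ)/def2-SVP in the gas phase. Treating the low modes differently yields a barrier of 30.8 kcal/mol in free energy (low modes after Grimme, 1 atm) above the reactant at its lowest located minimum at ωB97M-V/def2-TZVP//B3LYP-D3(BJ)/def2-SVP in the gas phase. What of the standard state? The harmonic treatment there gives a barrier of 30.9 kcal/mol in free energy (harmonic, 1 M) above the reactant at its lowest located minimum at ωB97M-V/def2-TZVP//B3LYP-D3(BJ)/def2-SVP in the gas phase, and the other treatment gives a barrier of 30.8 kcal/mol in free energy (low modes after Grimme, 1 M) above the reactant at its lowest located minimum at ωB97M-V/def2-TZVP//B3LYP-D3(BJ)/def2-SVP in the gas phase.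

Next question: how much hangs on the functional and the basis set? Keeping the structures of the saddle point and of the minima on both sides as B3LYP-D3(BJ)/def2-SVP gave them, the barrier in electronic energy above the reactant at its lowest located minimum in the gas phase is 24.2 kcal/mol at B3LYP-D3(BJ)/def2-SVP, 28.5 kcal/mol at PBE0-D3(BJ)/def2-SVP, 30.1 kcal/mol at ωB97X-D/def2-SVP, 31.3 kcal/mol at ωB97X-D/def2-TZVP and 32.2 kcal/mol at ωB97M-V/def2-TZVP. Taking the methods in turn, set against B3LYP-D3(BJ)/def2-SVP, PBE0-D3(BJ)/def2-SVP//B3LYP-D3(BJ)/def2-SVP raises the barrier, counted from the reactant at its lowest located minimum, by 4.3 kcal/mol; both barriers are in electronic energy in the gas phase. Next, set against B3LYP-D3(BJ)/def2-SVP, ωB97X-D/def2-SVP//B3LYP-D3(BJ)/def2-SVP raises the barrier, counted from the reactant at its lowest located minimum, by 5.9 kcal/mol; both barriers are in electronic energy in the gas phase. Then, set against B3LYP-D3(BJ)/def2-SVP, ωB97X-D/def2-TZVP//B3LYP-D3(BJ)/def2-SVP raises the barrier, counted from the reactant at its lowest located minimum, by 7.1 kcal/mol; both barriers are in electronic energy in the gas phase.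

And does a surrounding continuum alter the answer? The barrier, counted from the reactant at its lowest located minimum, moves by 0.3 kcal/mol on the way from the gas phase into a conductor-like polarizable continuum model of acetonitrile, at B3LYP-D3(BJ)/def2-SVP, in electronic energy: the two values count as about the same. With the second model, the barrier, counted from the reactant at its lowest located minimum, moves by 0.3 kcal/mol on the way from the gas phase into the SMD (solvation model based on density) continuum model of acetonitrile, at B3LYP-D3(BJ)/def2-SVP, in electronic energy: the two values count as about the same. Turning to the other solvent, the barrier, counted from the reactant at its lowest located minimum, moves by 0.1 kcal/mol on the way from the gas phase into a conductor-like polarizable continuum model of toluene, at B3LYP-D3(BJ)/def2-SVP, in electronic energy: the two values count as about the same. With its second model, the barrier, counted from the reactant at its lowest located minimum, moves by 0.2 kcal/mol on the way from the gas phase into the SMD (solvation model based on density) continuum model of toluene, at B3LYP-D3(BJ)/def2-SVP, in electronic energy: the two values count as about the same.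

Where does the step lead? The path ends with a 27.7 kcal/mol reaction energy in electronic energy between the minima at the two ends of the path at ωB97M-V/def2-TZVP//B3LYP-D3(BJ)/def2-SVP in the gas phase. The geometry's own method gives a 21.6 kcal/mol reaction energy in electronic energy between the minima at the two ends of the path at B3LYP-D3(BJ)/def2-SVP in the gas phase. The calculation also has a 20.1 kcal/mol reaction energy in electronic energy between the reactant and the product, each at its lowest located minimum at ωB97M-V/def2-TZVP//B3LYP-D3(BJ)/def2-SVP in the gas phase. The blind forecast of 13.0 kcal/mol for the reaction energy in electronic energy between the reactant and the product, each at its lowest located minimum at ωB97M-V/def2-TZVP//B3LYP-D3(BJ)/def2-SVP in the gas phase proved 7.1 kcal/mol too low.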